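The cyclopropyl member is drawn as `C[Si:2](C)(C)[CH2:1][C:3](C1CC1)=[O:4]>>C[Si:2](C)(C)[O:4][C:3](C1CC1)=[CH2:1]`, and the ethoxy member as `CCO[C:3](=[O:4])[CH2:1][Si:2](C)(C)C>>CCO[C:3]([O:4][Si:2](C)(C)C)=[CH2:1]`. The pair shown is made of two reactions of a single class: each time, from left to right as drawn, a 1,3-shift of a silyl group from carbon to oxygen.

The single change between the two reactions stands on C3: the cyclopropyl member carries a three-membered carbon ring there, and the ethoxy member an ethoxy group. On the left-hand side of each reaction, a trimethylsilyl group is bonded through Si2 to the methylene carbon C1, and C1 is bonded to C3, which carries a double bond to O4. The left-hand molecule is a ketone in the cyclopropyl member and an ester in the ethoxy member. On the right-hand side of each reaction, the trimethylsilyl group stands on O4 and C1 is a terminal methylene carbon. In both reactions, a new Si2-O4 bond forms and Si2-C1 breaks; C1-C3 rises to a double bond, and C3-O4 drops to a single bond. The varied group sits directly on C3, an atom whose bonds change, on both sides of each reaction. It is attached through a ring carbon in the cyclopropyl member and through the ethoxy oxygen in the ethoxy member, and it has no bond to Si2, C1 or O4.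

Which member has the lower, that is the more negative, reaction energy is said only for differences above 1.0 kcal/mol; the level B3LYP-D3(BJ)/def2-SVP and electronic energy are common to the four reaction energies; for both members the reaction energy is taken between the reactant and the product, each at its lowest located minimum, right-hand side less left-hand side; the same structures, those optimised in the gas phase, are used in both media. In the gas phase the reaction energy of the cyclopropyl member is -5.8 kcal/mol and that of the ethoxy member 4.8 kcal/mol: the cyclopropyl member is lower in reaction energy by 10.6 kcal/mol. In a conductor-like polarizable continuum model of toluene, -4.8 kcal/mol is computed as the reaction energy of the cyclopropyl member, 5.3 kcal/mol as that of the ethoxy member, so that the cyclopropyl member lies 10.1 kcal/mol lower. The difference, the ethoxy member's reaction energy less the cyclopropyl member's, is itself a reaction energy: that of a formal exchange, the ethoxy member's reaction run forwards and the cyclopropyl member's run backwards. On going from the gas phase to the conductor-like model of toluene the reaction energy of the cyclopropyl member shifts by +1.0 kcal/mol, the one of the ethoxy member by +0.5 kcal/mol; the difference was +10.6 kcal/mol and becomes +10.1 kcal/mol: a change of 0.5 kcal/mol. In this class, where 196 pairs of 185 reactions are counted, a reaction energy shifts by 1.0 kcal/mol in the median, a difference by 0.2 kcal/mol (sizes only); eight in ten differences change by 0.4 kcal/mol at most; for the 145 pairs that can be ranked in the gas phase, the ranking in the conductor-like model of toluene is the same in 143, reversed in none and too close to call in 2; this pair was itself counted for the class. If a further pair from the class is to be judged, the difference in the conductor-like model of toluene can be put equal to the one in the gas phase, a rule that is off by 0.4 kcal/mol or less eight times out of ten; of the 145 ranked pairs the ranking survives in 143; single reaction energies are shifted at least twice as much, 1.0 kcal/mol against 0.2 kcal/mol in the median; the counts compare one setting with the other and give no verdict on the continuum model. Carried over unchanged, this pair's difference would be off by 0.5 kcal/mol, outside the 0.4 kcal/mol allowed; in the gas phase as in the conductor-like model of toluene, the lower reaction energy belongs to the cyclopropyl member.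

How often such an estimate holds was counted on some computed cases of the class; for further cases it may hold less often.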